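`COC(=O)[CH:8]=[N+:6]=[N-:9].N#C[C:2]#[C:4]C#N`

The ring in which the bonds change is, at the saddle point, a ring of five reacting atoms: C8, N6 and N9 from one molecule, C2 and C4 from the other, in the step drawn as `COC(=O)[CH:8]=[N+:6]=[N-:9].N#C[C:2]#[C:4]C#N>>COC(=O)[C@@H:8]1[N:6]=[N:9][C:4](C#N)=[C:2]1C#N`. The step drawn here, read from left to right, is a 1,3-dipolar cycloaddition of a diazo compound to an alkyne.

The molecule on the left, `COC(=O)[CH:8]=[N+:6]=[N-:9]`, is methyl diazoacetate. Its carbon C8 carries one hydrogen and the methyl ester group. C8 is drawn doubly bonded to N6, and N6 is drawn doubly bonded to the end nitrogen N9. N6 carries a formal positive charge and N9 a formal negative one. The other molecule, `N#C[C:2]#[C:4]C#N`, is dicyanoacetylene: a carbon-carbon triple bond, C2-C4, with one cyano group on each of its two carbons. As drawn, those two carbons are alike, and the labels tell them apart by what each one meets.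

Now go round the ring. C8 meets C2, and the new bond C8-C2 forms. N9 meets C4, and the new bond N9-C4 forms. Those are the two bonds that form, one between two carbons and one between nitrogen and carbon. No bond is marked as breaking. The C8-N6 bond drops to a single bond. The C2-C4 bond drops from the triple bond of the drawing to a double bond. N6-N9 is drawn as a double bond on both sides of the arrow.

The product, `COC(=O)[C@@H:8]1[N:6]=[N:9][C:4](C#N)=[C:2]1C#N`, has a five-membered ring of C8, N6, N9, C4 and C2, with its two nitrogens side by side, and neither nitrogen carries a formal charge any more.

The groups at the reacting atoms stay where they stand. C8 keeps its hydrogen and the ester group, and C2 and C4 each keep a cyano group. Nothing stands on N6 or N9 in any of the structures. The new C8-C2 bond joins the ester-bearing carbon to a cyano-bearing carbon. The new N9-C4 bond joins a bare nitrogen to the other cyano-bearing carbon. C8 ends up with four different neighbours, namely hydrogen, the ester carbon, N6 and C2, and the product is drawn with a defined configuration there.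

How far a bond has come means the share that it has made of its change in Wiberg bond order between the path's two ends; energies are electronic, at B3LYP-D3(BJ)/def2-SVP, in the gas phase, counted from the complex of the two partners. The step has a barrier of 17.7 kcal/mol and a reaction energy of -33.2 kcal/mol. The saddle point in numbers: C8-C2 2.15 Å (bond order 0.35) and N9-C4 2.33 Å (bond order 0.24). There the two forming bonds have come 29% of their way on the mean; in its class, 233 steps computed alike, the median is 27% and eight of ten lie between 23% and 30%: this step lies at the upper edge of that span, within a point of its end. Of these steps the half with a reaction energy of -44.0 kcal/mol or under has its saddle points at a median of 25%, the other half at 28%: in this class the bonds have come less far at the saddle points of the more downhill steps; this step is of the less downhill half. Beside two other classes computed alike, from the most downhill on, each with its median reaction energy and the median of how far the bonds have come at its saddle points: this step's class, 233 steps: -44.0 kcal/mol, 27%; a six-electron ring closure of a dienylketene to a cyclohexa-2,4-dienone, 94 steps: -28.2 kcal/mol, 28%; a retro-Diels-Alder loss of an alkyne from a 7-oxanorbornadiene to a furan, 90 steps: +11.2 kcal/mol, 60%. On a next step of this step's class allow for 4 points to either side of the class's median: eight of ten or more of its steps lie within that; less far the more downhill that next step is. On the same geometries the more reliable ωB97M-V/def2-TZVP puts this step's reaction energy about 7 kcal/mol lower than B3LYP-D3(BJ)/def2-SVP does, which would make it about -40 kcal/mol. At ωB97M-V/def2-TZVP the median reaction energy for this step's class would be about -49 kcal/mol in place of -44.0 kcal/mol.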